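`O[N:7]1[CH:1]=N[CH2:4][CH:6]1O`

The ring of atoms in which the bonds change at the saddle point has four members, C1, C4, C6 and N7, and the step is drawn as `O[N:7]1[CH:1]=N[CH2:4][CH:6]1O>>O/[N:7]=[CH:6]\O.N1=[CH:1][CH2:4]1`. The steps of one class all share one pattern of changing bonds between the same elements; in this step a carbon-carbon bond forms, a carbon-carbon bond breaks, a carbon-nitrogen bond breaks and a carbon-nitrogen single bond becomes a double bond; the members are steps that start from one molecule, taken from two public data sets and computed anew. The class takes in which changing bonds share an atom and leaves out all else in a structure; in size the members go up to 10 non-hydrogen atoms. The reactant, `O[CH:6]1[CH2:4]N=[CH:1][N:7]1O`, is a single five-membered ring of three carbon atoms and two nitrogen atoms. N7 links C1 and C6 and bears a hydroxyl group. C1 carries one hydrogen and a double bond to the second ring nitrogen, which is also bonded to C4. C4 is a methylene carbon between that nitrogen and C6, and C6 bears a hydroxyl group and one hydrogen. The second ring nitrogen is the one ring atom outside the four reacting atoms, and C1 and C4 are its two neighbours. C4-C1 forms between those two neighbours. C6-C4 breaks and N7-C1 breaks, and these two losses part the five-membered ring into two molecules. C6-N7 rises to a double bond. That double bond stands in the open-chain product `O/C=N\O`, with one hydroxyl group on each of its two atoms. The new C4-C1 bond belongs to the three-membered ring of `[CH:1]1=N[CH2:4]1`, made up of C1, C4 and the nitrogen. One level throughout, B3LYP-D3(BJ)/def2-SVP, gas phase, geometries and harmonic frequencies included; in this class one molecule passes through the saddle point; each barrier is taken from the minimum at the reactant end of the path. To the electronic barrier is added the change in zero-point energy, the energy that a molecule's vibrations keep even at absolute zero. This step's barrier goes from 96.7 kcal/mol in electronic energy to 93.5 kcal/mol with zero-point energy: by -3.2 kcal/mol. 151 steps counted for the class: a median correction of -3.2 kcal/mol, four in five between -4.2 kcal/mol and -2.4 kcal/mol; this step's correction lies inside that range. With only the electronic barrier of a further step in hand: take off 3.2 kcal/mol, keep 1.0 kcal/mol as margin; at least four of five counted steps lay inside. Here: 93.5 kcal/mol with the median correction, 93.5 kcal/mol by the calculation: 0.0 kcal/mol apart, inside the margin.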